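A: Start with the ring as drawn, `O=[S:5]1(=O)[CH2:7][CH:8]=[CH:3][C@H:6]1Cl`. The ring has five atoms. S5 carries two oxygens and is bonded to C6 and C7. A chlorine sits on C6, C7 is a plain methylene, and the double bond lies between C3 and C8.

B: What has to change?

A: C7-S5 and C6-S5 both break, and sulfur dioxide leaves as `O=S=O`. C7-C8 rises to a double bond, C3-C6 rises to a double bond, and C8-C3 drops to a single bond. The four carbons remain as the diene `[CH2:7]=[CH:8]/[CH:3]=[CH:6]/Cl`, with the chlorine still on C6.

B: What would one expect from the structures alone?

A: The forecaster judged the carbon-sulfur bonds to be fairly strong. It expected the chlorine on C6 to weaken the neighbouring carbon-sulfur bond by inductive withdrawal. It expected the barrier to lie somewhat below that of the parent ring. For the balance of the reaction, the forecaster reasoned that a second carbon-carbon pi bond and the relaxation of sulfur dioxide would repay breaking two carbon-sulfur bonds. It expected chlorine conjugation with the diene to tip that balance toward the products. The forecaster still expected an uphill reaction in electronic energy.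

B: How high is the climb, then?

A: One convention first: unless something else is named, an energy here is an electronic energy at ωB97M-V/def2-TZVP on geometries from B3LYP-D3(BJ)/def2-SVP in the gas phase, and a barrier is counted from the reactant at its lowest located minimum. The climb to the saddle point comes out as a 30.3 kcal/mol barrier in electronic energy above the reactant at its lowest located minimum at ωB97M-V/def2-TZVP//B3LYP-D3(BJ)/def2-SVP in the gas phase. The blind forecast of 34.0 kcal/mol for the barrier in electronic energy above the reactant at its lowest located minimum at ωB97M-V/def2-TZVP//B3LYP-D3(BJ)/def2-SVP in the gas phase was 3.7 kcal/mol too high.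

B: And the separated products?

A: Between the ring and the two molecules the calculation finds a reaction energy of 11.8 kcal/mol in electronic energy between the separate, relaxed molecules of the two sides at ωB97M-V/def2-TZVP//B3LYP-D3(BJ)/def2-SVP in the gas phase. The blind forecast of 6.0 kcal/mol for the reaction energy in electronic energy between the separate, relaxed molecules of the two sides at ωB97M-V/def2-TZVP//B3LYP-D3(BJ)/def2-SVP in the gas phase was 5.8 kcal/mol too low.

B: Now go through the other kinds of energy for that same saddle point.

A: Zero-point energy brings us to a 28.5 kcal/mol barrier in electronic energy with zero-point energy above the reactant at its lowest located minimum at ωB97M-V/def2-TZVP//B3LYP-D3(BJ)/def2-SVP in the gas phase. Enthalpy comes as a 28.8 kcal/mol barrier in enthalpy above the reactant at its lowest located minimum at ωB97M-V/def2-TZVP//B3LYP-D3(BJ)/def2-SVP in the gas phase. For free energy there is a 27.8 kcal/mol barrier in free energy (harmonic, 1 atm) above the reactant at its lowest located minimum at ωB97M-V/def2-TZVP//B3LYP-D3(BJ)/def2-SVP in the gas phase. The low-mode treatment gives a 27.8 kcal/mol barrier in free energy (low modes after Grimme, 1 atm) above the reactant at its lowest located minimum at ωB97M-V/def2-TZVP//B3LYP-D3(BJ)/def2-SVP in the gas phase.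

B: And the standard state?

A: It is the reference concentration at which each dissolved species is counted in a free energy.

B: What do the molar figures look like?

A: The harmonic treatment stands at a 27.8 kcal/mol barrier in free energy (harmonic, 1 M) above the reactant at its lowest located minimum at ωB97M-V/def2-TZVP//B3LYP-D3(BJ)/def2-SVP in the gas phase. With the low modes treated, the calculation has a 27.8 kcal/mol barrier in free energy (low modes after Grimme, 1 M) above the reactant at its lowest located minimum at ωB97M-V/def2-TZVP//B3LYP-D3(BJ)/def2-SVP in the gas phase.

B: Keep the geometries and change the functional and basis.

A: The barrier in electronic energy above the reactant at its lowest located minimum in the gas phase, always with the saddle point and the minima on both sides as optimised at B3LYP-D3(BJ)/def2-SVP, comes to 16.6 kcal/mol at B3LYP-D3(BJ)/def2-SVP, 24.9 kcal/mol at M06-2X/6-311+G(d,p), 27.9 kcal/mol at M06-2X/def2-TZVP, 27.8 kcal/mol at PBE0-D3(BJ)/def2-TZVP and 30.3 kcal/mol at ωB97M-V/def2-TZVP.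

B: Measured against the level of the geometries?

A: Going from B3LYP-D3(BJ)/def2-SVP to M06-2X/6-311+G(d,p)//B3LYP-D3(BJ)/def2-SVP, in electronic energy in the gas phase, raises the barrier, counted from the reactant at its lowest located minimum, by 8.3 kcal/mol. Next, going from B3LYP-D3(BJ)/def2-SVP to M06-2X/def2-TZVP//B3LYP-D3(BJ)/def2-SVP, in electronic energy in the gas phase, raises the barrier, counted from the reactant at its lowest located minimum, by 11.3 kcal/mol. For the remaining hybrid, going from B3LYP-D3(BJ)/def2-SVP to PBE0-D3(BJ)/def2-TZVP//B3LYP-D3(BJ)/def2-SVP, in electronic energy in the gas phase, raises the barrier, counted from the reactant at its lowest located minimum, by 11.2 kcal/mol.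

B: Last, a continuum around the molecule?

A: Going from the gas phase to a conductor-like polarizable continuum model of acetonitrile at B3LYP-D3(BJ)/def2-SVP, in electronic energy, raises the barrier, counted from the reactant at its lowest located minimum, by 1.4 kcal/mol. With the other model, going from the gas phase to the SMD (solvation model based on density) continuum model of acetonitrile at B3LYP-D3(BJ)/def2-SVP, in electronic energy, raises the barrier, counted from the reactant at its lowest located minimum, by 1.3 kcal/mol. A second medium comes next: going from the gas phase to a conductor-like polarizable continuum model of toluene at B3LYP-D3(BJ)/def2-SVP, in electronic energy, moves the barrier, counted from the reactant at its lowest located minimum, by 0.8 kcal/mol, which counts as about the same. Its counterpart completes the set: going from the gas phase to the SMD (solvation model based on density) continuum model of toluene at B3LYP-D3(BJ)/def2-SVP, in electronic energy, moves the barrier, counted from the reactant at its lowest located minimum, by 0.7 kcal/mol, which counts as about the same.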